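`C[Si](C)(C)O[C:1]1=[CH:9][CH:5]=[CH:7][CH2:6][S:2]1>>C[Si](C)(C)O[C:1](/[CH:9]=[CH:5]\[CH:7]=[CH2:6])=[S:2]`

`COC(=O)[C:1]1=[CH:9][CH:5]=[CH:7][CH2:6][S:2]1>>COC(=O)[C:1](/[CH:9]=[CH:5]\[CH:7]=[CH2:6])=[S:2]`

Each of the two reactions drawn here, read from left to right, is a six-electron ring opening of a 2H-thiopyran, in which the bond from sulfur to the saturated ring carbon breaks, to an open-chain thiocarbonyl compound with a cis middle double bond.

What stays the same in both reactions is the ring and every bond change within it. Each reactant is a six-membered ring of five carbons and one sulfur. Reading round from sulfur, S2 is joined to C1, C1 is doubly bonded to C9, C9 is singly bonded to C5, C5 is doubly bonded to C7, C7 is singly bonded to the methylene carbon C6, and C6 closes the ring back to S2. One bond breaks, S2-C6, and no new bond forms. S2-C1 rises to a double bond, C5-C9 rises to a double bond and C6-C7 rises to a double bond, while C9-C1 drops to a single bond and C7-C5 drops to a single bond. The one group changed sits on C1: the trimethylsiloxy member has a trimethylsiloxy group there, attached through oxygen, and the methoxycarbonyl member has a methoxycarbonyl group, attached through its carbonyl carbon. C1 is directly bonded to S2, one end of the breaking bond. Each product is an open chain of five carbons running C1, C9, C5, C7, C6, with S2 as the thiocarbonyl sulfur on C1, where the group stays, and C6 as a terminal methylene.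

Both members' barriers are counted from the reactant at its lowest located minimum; one set of geometries, from B3LYP-D3(BJ)/def2-SVP, serves both levels; the kind of energy and the medium stay the same throughout: electronic energy, in the gas phase; no lower barrier is named where the two lie within 1.0 kcal/mol. For the trimethylsiloxy member the barrier at M06-2X/def2-TZVP is 25.6 kcal/mol, for the methoxycarbonyl member it is 34.7 kcal/mol, a gap of 9.1 kcal/mol with the trimethylsiloxy member as the lower. At ωB97M-V/def2-TZVP the calculation gives 26.4 kcal/mol for the trimethylsiloxy member and 35.8 kcal/mol for the methoxycarbonyl member; the gap is 9.4 kcal/mol, and the lower barrier is the trimethylsiloxy member's. The trimethylsiloxy member's barrier moves by +0.8 kcal/mol from M06-2X/def2-TZVP to ωB97M-V/def2-TZVP, the methoxycarbonyl member's by +1.1 kcal/mol: the gap (the methoxycarbonyl member's barrier less the trimethylsiloxy member's) goes from +9.1 kcal/mol to +9.4 kcal/mol and so moves by 0.3 kcal/mol. Over 263 counted pairs, made of 242 reactions of this class, the median size of a barrier's move is 1.2 kcal/mol, that of a gap's move 0.2 kcal/mol; 0.4 kcal/mol or less holds for eight of ten gaps; among the 154 pairs with a called gap at M06-2X/def2-TZVP the order is the same at ωB97M-V/def2-TZVP for 148, the other way round for none and too close to call for 6; the count holds this pair too. For a further pair of this class, the gap at ωB97M-V/def2-TZVP is usually found within 0.4 kcal/mol of the gap at M06-2X/def2-TZVP; a single barrier is another matter: its median move, 1.2 kcal/mol, is at least twice the gap's, 0.2 kcal/mol; none of these numbers says how accurate either level is. For this pair the gap's move is 0.3 kcal/mol: within the 0.4 kcal/mol of eight in ten; the order of the two holds, with the trimethylsiloxy member the lower at M06-2X/def2-TZVP as at ωB97M-V/def2-TZVP.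

How often such an estimate holds was counted on some computed cases of the class; for further cases it may hold less often.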